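In `N#Cc1cccc([C:7]2=[C:10](C#N)[C:4](=[O:8])[C:6](=[O:1])[O:5]2)c1>>N#Cc1cccc([C:7]([C:10](C#N)=[C:4]=[O:8])=[O:5])c1.[C-:6]#[O+:1]` the bonds to watch are O5-C6 and C6-C4: both have to break, and nothing new has to be made between atoms that start apart. The starting ring has five atoms: O5, C6, C4, C10 and C7. C6 carries O1, C4 carries O8, C10 carries a cyano group, and C7 carries the benzene ring with its own cyano group.

Cutting O5-C6 and C6-C4 takes C6 out of the ring with O1 still on it, and that pair leaves as carbon monoxide. What stays behind is an open chain. In that chain O5-C7 rises to a double bond, C10-C7 drops to a single bond and C4-C10 rises to a double bond, while in the leaving pair C6-O1 rises to a triple bond. That leaves a ketone at C7 and a ketene running from C10 through C4 to O8.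

As drawn, from left to right, this step is a loss of carbon monoxide from a furan-2,3-dione to an alpha-oxoketene.

For a chemist deciding whether to trust a barrier, the practical questions are plain ones. How high is the saddle point on this path? How far does that number differ from level to level? And where do the products stand against the reactant?

The saddle point and the minima on both sides were optimised at B3LYP-D3(BJ)/def2-SVP, and every other level here is a single point on those geometries. What follows is electronic energy at B3LYP-D3(BJ)/def2-SVP in the gas phase, with each barrier counted from the reactant at its lowest located minimum, wherever nothing else is named.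

Getting over the saddle point takes a 31.2 kcal/mol barrier in electronic energy above the reactant at its lowest located minimum at B3LYP-D3(BJ)/def2-SVP in the gas phase. Now the single points, one functional after the other and one basis set after the other. The sequence opens with a 30.9 kcal/mol barrier in electronic energy above the reactant at its lowest located minimum at M06-2X/6-31G(d)//B3LYP-D3(BJ)/def2-SVP in the gas phase. Next comes a 27.6 kcal/mol barrier in electronic energy above the reactant at its lowest located minimum at M06-2X/6-311+G(d,p)//B3LYP-D3(BJ)/def2-SVP in the gas phase. The third single point brings a 29.5 kcal/mol barrier in electronic energy above the reactant at its lowest located minimum at ωB97X-D/6-311+G(d,p)//B3LYP-D3(BJ)/def2-SVP in the gas phase. The sequence closes with a 30.6 kcal/mol barrier in electronic energy above the reactant at its lowest located minimum at ωB97X-D/def2-TZVP//B3LYP-D3(BJ)/def2-SVP in the gas phase.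

Now the product side against the reactant. The optimised minima give a 25.6 kcal/mol reaction energy in electronic energy between the separate, relaxed molecules of the two sides at B3LYP-D3(BJ)/def2-SVP in the gas phase. In the same order as before, the single points open with a 21.8 kcal/mol reaction energy in electronic energy between the separate, relaxed molecules of the two sides at M06-2X/6-31G(d)//B3LYP-D3(BJ)/def2-SVP in the gas phase. Next comes a 15.5 kcal/mol reaction energy in electronic energy between the separate, relaxed molecules of the two sides at M06-2X/6-311+G(d,p)//B3LYP-D3(BJ)/def2-SVP in the gas phase. The third entry is a 17.8 kcal/mol reaction energy in electronic energy between the separate, relaxed molecules of the two sides at ωB97X-D/6-311+G(d,p)//B3LYP-D3(BJ)/def2-SVP in the gas phase. The closing entry is an 18.6 kcal/mol reaction energy in electronic energy between the separate, relaxed molecules of the two sides at ωB97X-D/def2-TZVP//B3LYP-D3(BJ)/def2-SVP in the gas phase.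

That leaves the saddle point once more, each single point set against the level of the geometry, in the same order. To begin with, from B3LYP-D3(BJ)/def2-SVP to M06-2X/6-31G(d)//B3LYP-D3(BJ)/def2-SVP the barrier, counted from the reactant at its lowest located minimum, moves by 0.3 kcal/mol: the two values count as about the same; both barriers are in electronic energy in the gas phase. Next, from B3LYP-D3(BJ)/def2-SVP to M06-2X/6-311+G(d,p)//B3LYP-D3(BJ)/def2-SVP the barrier, counted from the reactant at its lowest located minimum, falls by 3.6 kcal/mol; both barriers are in electronic energy in the gas phase. For the third single point, from B3LYP-D3(BJ)/def2-SVP to ωB97X-D/6-311+G(d,p)//B3LYP-D3(BJ)/def2-SVP the barrier, counted from the reactant at its lowest located minimum, falls by 1.7 kcal/mol; both barriers are in electronic energy in the gas phase. Finally, from B3LYP-D3(BJ)/def2-SVP to ωB97X-D/def2-TZVP//B3LYP-D3(BJ)/def2-SVP the barrier, counted from the reactant at its lowest located minimum, moves by 0.6 kcal/mol: the two values count as about the same; both barriers are in electronic energy in the gas phase.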